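`[BH3-:4][NH3+:9].N#CC[N:3]=[CH2:8]>>[BH2:4][NH2:9].N#CC[NH:3][CH3:8]` and `[BH3-:4][NH3+:9].c1cc([N:3]=[CH2:8])co1>>[BH2:4][NH2:9].c1cc([NH:3][CH3:8])co1`.

The pair shown is made of two reactions of a single class: from left to right as drawn, a transfer of two hydrogens from an amine borane to an imine each time.

Between the cyanomethyl member and the 3-furyl member the single change is the group on N3: cyanomethyl in one, 3-furyl in the other. On the left-hand side of each reaction stand the amine borane, with formal charges on B4 and N9, and an imine in which N3 carries a double bond to the methylene carbon C8. On the right-hand side stand an uncharged molecule of B4 and N9, each with two hydrogens, and a secondary amine with a methyl group on N3. The right-hand side has two bonds that the left-hand side has not, H9-N3 and H4-C8; H9-N9 and B4-H4 are gone, and C8-N3 drops to a single bond. On both sides the changed group stands directly on N3, an atom whose bonds change: joined through its methylene carbon in the cyanomethyl member and through a ring carbon in the 3-furyl member.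

Both reaction energies are defined alike: the difference between the separate, relaxed molecules of the two sides, with the left-hand side subtracted; two reaction energies within 1.0 kcal/mol of each other are too close to call; otherwise the more negative one is named as the lower; what is compared throughout is the electronic reaction energy in the gas phase; at neither level is a structure relaxed again: reactants and products stand as optimised at B3LYP-D3(BJ)/def2-SVP. At B3LYP/def2-SVP the reaction energy of the cyanomethyl member is -35.0 kcal/mol and that of the 3-furyl member -33.9 kcal/mol: a difference of 1.1 kcal/mol, and the cyanomethyl member lies lower. Taken at B3LYP-D3(BJ)/def2-SVP, the reaction energy is -35.3 kcal/mol in the cyanomethyl member's case and -34.0 kcal/mol in the 3-furyl member's; the two differ by 1.3 kcal/mol, with the cyanomethyl member the lower. The difference, the 3-furyl member's reaction energy less the cyanomethyl member's, is what a formal exchange would cost or give: the 3-furyl member's reaction forwards together with the cyanomethyl member's backwards. From B3LYP/def2-SVP to B3LYP-D3(BJ)/def2-SVP, -0.3 kcal/mol is the shift of the cyanomethyl member's reaction energy and -0.1 kcal/mol that of the 3-furyl member's; with its sign, the difference is +1.1 kcal/mol before and +1.3 kcal/mol after the change, 0.2 kcal/mol apart. Within the class (151 counted pairs from 125 reactions), signs aside, the median is 0.3 kcal/mol for a reaction energy's shift and 0.2 kcal/mol for a difference's change, and 0.7 kcal/mol bounds the change in eight pairs out of ten; a lower member can be named at B3LYP/def2-SVP in 97 pairs: at B3LYP-D3(BJ)/def2-SVP the same member is lower in 89, the other in none, and the call is too close in 8; this pair is part of that count. Given a further pair from this class, no correction is applied: the difference at B3LYP/def2-SVP is taken over at B3LYP-D3(BJ)/def2-SVP, and eight times out of ten that misses by 0.7 kcal/mol or less; the lower member stays the lower in 89 of 97 pairs that can be ranked; the 0.2 kcal/mol of a difference compares with 0.3 kcal/mol for a reaction energy on its own: larger, though not double; whether either level is right in itself, these counts do not say. The rule, applied to this pair, misses by 0.2 kcal/mol, within the 0.7 kcal/mol allowed; and the cyanomethyl member keeps the lower reaction energy from B3LYP/def2-SVP to B3LYP-D3(BJ)/def2-SVP.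

How often such an estimate holds was counted on some computed cases of the class; for further cases it may hold less often.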